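The question is which bonds change when the two molecules of `[F:5][C:3][F:4].CC(C)(c1ccc([N+](=O)[O-])cc1)[C:9]#[CH:2]>>CC(C)(c1ccc([N+](=O)[O-])cc1)[C:9]1=[CH:2][C@@:3]1([F:5])[F:4]` react, and what the calculation gives for the barrier of this step.

The step drawn here, read from left to right, is an addition of a singlet carbene to an alkyne (a cyclopropene forms).

The bonds to be made are C3-C2 and C3-C9, and both run from the carbene carbon C3 into the alkyne. The bond that loses order is C2-C9: it is a triple bond in the alkyne and a double bond in the product. Nothing drawn breaks: every atom of both reactants is still present in the product and still joined to its old neighbours.

The carbene is a neutral molecule of three atoms. C3 stands in the middle, bonded to F4 and F5 and to nothing else, and it carries no hydrogen. The alkyne is terminal. C2 is the end carbon of the triple bond and bears one hydrogen. C9 is the inner carbon of the triple bond and bears a quaternary carbon. That carbon has no label, and it holds two methyl groups and a benzene ring. The benzene ring carries a nitro group para to the point of attachment. The nitro group is drawn with a positive nitrogen and a negative oxygen, and the molecule as a whole is neutral. The methyl groups, the benzene ring and the nitro group stand unchanged on both sides of the arrow.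

What is new in the product is a three-membered ring of C2, C3 and C9, with the double bond C2-C9 inside it. C3 now bears both fluorine atoms outside that ring, C2 its hydrogen and C9 the quaternary carbon.

On geometries from B3LYP-D3(BJ)/def2-SVP throughout: electronic energies in the gas phase, with barriers from the separated molecules. Between B3LYP/def2-SVP and B3LYP-D3(BJ)/def2-SVP this step's barrier moves by -5.0 kcal/mol: from 9.1 kcal/mol to 4.1 kcal/mol. Its class, 35 steps computed alike, has a median of -4.8 kcal/mol for that change, with eight of ten from -5.2 kcal/mol to -4.3 kcal/mol: this step lies inside that span. What to allow for on a next step of this class computed alike: 0.5 kcal/mol around the barrier at B3LYP/def2-SVP with the class's median added, as in eight of ten or more of these steps. For this step the sum is 4.3 kcal/mol and the barrier at B3LYP-D3(BJ)/def2-SVP 4.1 kcal/mol: 0.2 kcal/mol apart, within the allowance; with nothing added the two barriers lie 5.0 kcal/mol apart; this step is one of the 35 steps counted.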